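`COC(OC)[C:2]#[N+:3][N-:5][C:7](OC)=[O:9]`

Bonds to make and break sit among C2, N3, N5, C7 and O9 here: `COC(OC)[C:2]#[N+:3][N-:5][C:7](OC)=[O:9]>>COC(OC)[c:2]1[o:9][c:7](OC)[n:5][n:3]1`. The step drawn here, read from left to right, is a ring closure of an N-acyl nitrile imine to a 1,3,4-oxadiazole. The ring closes through the carbonyl oxygen of the alkoxycarbonyl group on nitrogen, not through that group's alkoxy oxygen. Note to self: C2-O9 is the one new bond, and no drawn bond is broken outright. The other changes are in bond order. C2-N3 is triple in the reactant and double in the product. C7-O9 drops to a single bond. N5-C7 rises to a double bond. In the reactant, N3 carries a formal plus charge and its neighbour N5 a formal minus charge, while the product has no formal charges. C2 bears a dimethoxymethyl group: one carbon with two methoxy groups and a hydrogen. C7 bears a methoxy group and is the carbonyl carbon of the reactant, attached to N5. The product is a neutral five-membered ring made of O9, C2, N3, N5 and C7, with O9 between the two carbons and the two nitrogens next to each other. Nothing was optimised in a solvent model: the gas-phase geometries are kept, and the energy in such a model is computed on them as they are; one level serves throughout, B3LYP-D3(BJ)/def2-SVP, and the energies are electronic; every barrier is taken from the reactant at its lowest located minimum. This step's barrier is 12.2 kcal/mol in the gas phase and 12.6 kcal/mol in a conductor-like polarizable continuum model of acetonitrile, a shift of +0.4 kcal/mol with the change of medium. Looking at all 134 counted steps of this class, the median of the shifts is +1.5 kcal/mol, and +0.6 kcal/mol to +1.9 kcal/mol is the span of eight in ten; this step belongs to those counted and lies below that span. As for a further step of this class, to get the barrier in the conductor-like model of acetonitrile, add 1.5 kcal/mol to the one in the gas phase, the margin being 0.9 kcal/mol, the farthest that the span runs from its median; such a margin leaves the continuum model's own error aside; the margin of this class is larger than half of its median shift (0.9 kcal/mol against 1.5 kcal/mol): in eight of ten counted steps the barrier shifts the same way, by +0.6 kcal/mol at one end and +1.9 kcal/mol at the other. On the present step 12.2 kcal/mol plus 1.5 kcal/mol comes out at 13.7 kcal/mol; the calculation in the conductor-like model of acetonitrile gives 12.6 kcal/mol, and that leaves 1.1 kcal/mol, outside the margin; the barrier in the gas phase, left as it is, lies 0.4 kcal/mol from the value computed in the conductor-like model of acetonitrile: nearer than the rule's estimate.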